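The bonds we have to make are written in `C[N-:9][N+:5]#[C:4]c1ccccc1.C[C:6]#[C:2]C=O>>C[n:9]1[n:5][c:4](-c2ccccc2)[c:2](C=O)[c:6]1C`: C4-C2 is a new bond and N9-C6 is a new bond, while no bond on the board breaks outright. Let us read the left side slowly. In one reactant a methyl group stands on N9, N9 is joined to N5, N5 carries a triple bond to C4, and C4 bears the phenyl group. N9 is drawn with a negative formal charge and N5 with a positive one. In the other reactant a methyl group stands on C6, C6 is triply bonded to C2, and C2 bears the formyl group. On the right, C4, C2, C6, N9 and N5 close a five-membered ring, with the phenyl group on C4, the formyl group on C2 and the methyl groups on C6 and N9.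

As drawn, from left to right, this step is a 1,3-dipolar cycloaddition of a nitrile imine to an alkyne.

At the saddle point the reacting atoms form a ring of five atoms. The saddle point and the minima on both sides were optimised at B3LYP-D3(BJ)/def2-SVP, and every other level we use is a single point on those geometries. What we put on the board now are questions. How high is the barrier at the geometry's own level? What does each of the other levels give for this saddle point? What reaction energy does each level give? And by how much does each barrier differ from the one at the geometry's own level?

What follows is electronic energy at B3LYP-D3(BJ)/def2-SVP in the gas phase, with each barrier counted from the complex of the two partners, wherever nothing else is named. The optimised saddle point comes with a barrier of 8.3 kcal/mol at B3LYP-D3(BJ)/def2-SVP in the gas phase, in electronic energy, above the complex of the two partners. As a single point, the next level brings a barrier of 10.3 kcal/mol at M06-2X/def2-TZVP//B3LYP-D3(BJ)/def2-SVP in the gas phase, in electronic energy, above the complex of the two partners. Then the calculation returns a barrier of 10.2 kcal/mol at ωB97X-D/def2-SVP//B3LYP-D3(BJ)/def2-SVP in the gas phase, in electronic energy, above the complex of the two partners. With the next basis set we write down a barrier of 10.9 kcal/mol at ωB97X-D/def2-TZVP//B3LYP-D3(BJ)/def2-SVP in the gas phase, in electronic energy, above the complex of the two partners. The remaining basis set gives a barrier of 10.3 kcal/mol at ωB97X-D/6-311+G(d,p)//B3LYP-D3(BJ)/def2-SVP in the gas phase, in electronic energy, above the complex of the two partners.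

Now the two ends of the path, at the same five levels. We open this column with a reaction energy of -106.5 kcal/mol at B3LYP-D3(BJ)/def2-SVP in the gas phase, in electronic energy, between the minima at the two ends of the path. Beneath it we write a reaction energy of -105.5 kcal/mol at M06-2X/def2-TZVP//B3LYP-D3(BJ)/def2-SVP in the gas phase, in electronic energy, between the minima at the two ends of the path. Then we have a reaction energy of -116.3 kcal/mol at ωB97X-D/def2-SVP//B3LYP-D3(BJ)/def2-SVP in the gas phase, in electronic energy, between the minima at the two ends of the path. The next entry is a reaction energy of -108.6 kcal/mol at ωB97X-D/def2-TZVP//B3LYP-D3(BJ)/def2-SVP in the gas phase, in electronic energy, between the minima at the two ends of the path. We close the column with a reaction energy of -109.2 kcal/mol at ωB97X-D/6-311+G(d,p)//B3LYP-D3(BJ)/def2-SVP in the gas phase, in electronic energy, between the minima at the two ends of the path.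

Back to the barriers, and to the shifts against the geometry's own level, taken in the same sequence. For the opening single point, from B3LYP-D3(BJ)/def2-SVP to M06-2X/def2-TZVP//B3LYP-D3(BJ)/def2-SVP the barrier, counted from the complex of the two partners, rises by 2.0 kcal/mol; both barriers are in electronic energy in the gas phase. Turning to the next one, from B3LYP-D3(BJ)/def2-SVP to ωB97X-D/def2-SVP//B3LYP-D3(BJ)/def2-SVP the barrier, counted from the complex of the two partners, rises by 1.9 kcal/mol; both barriers are in electronic energy in the gas phase. With the next basis set, from B3LYP-D3(BJ)/def2-SVP to ωB97X-D/def2-TZVP//B3LYP-D3(BJ)/def2-SVP the barrier, counted from the complex of the two partners, rises by 2.6 kcal/mol; both barriers are in electronic energy in the gas phase. And for the remaining basis set, from B3LYP-D3(BJ)/def2-SVP to ωB97X-D/6-311+G(d,p)//B3LYP-D3(BJ)/def2-SVP the barrier, counted from the complex of the two partners, rises by 2.0 kcal/mol; both barriers are in electronic energy in the gas phase.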